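`[CH2:3]=[NH+:5][CH2-:1].COC(OC)/[CH:8]=[CH:9]/C`

What changes in this cycloaddition when the group on C8 is cyclopentyl in place of dimethoxymethyl?

Begin with the two reactions as drawn. The dimethoxymethyl member is `[CH2:3]=[NH+:5][CH2-:1].COC(OC)/[CH:8]=[CH:9]/C>>COC(OC)[C@H:8]1[CH2:1][NH:5][CH2:3][C@@H:9]1C`, and the cyclopentyl member is `[CH2:3]=[NH+:5][CH2-:1].C/[CH:9]=[CH:8]/C1CCCC1>>C[C@@H:9]1[CH2:3][NH:5][CH2:1][C@H:8]1C1CCCC1`. In both, the molecule `[CH2:3]=[NH+:5][CH2-:1]` brings C1 and C3, each joined to N5. The alkene brings C8 and C9. C9 carries a methyl group in both members, and C8 carries the group that varies. In the dimethoxymethyl member, C8 is bonded to a carbon bearing two methoxy groups; in the cyclopentyl member, it is bonded to a carbon of the cyclopentyl ring.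

Two bonds form, C3-C9 and C1-C8, while C3-N5 and C9-C8 each drop to a single bond. The change therefore sits directly on a reacting atom, one that gains a new bond to C1.

That leaves some open questions. How high is the barrier in each member? What happens at C1-C8, the bond on the changed carbon, and at C3-C9, the bond on the methyl-bearing carbon? Where does each reaction end?

Energies need a convention: unless the sentence names something else, read every energy as electronic energy at ωB97M-V/def2-TZVP on geometries from B3LYP-D3(BJ)/def2-SVP in the gas phase and every barrier as measured from the separated molecules. For the barrier, from the dimethoxymethyl member to the cyclopentyl member the barrier in electronic energy above the separated molecules at ωB97M-V/def2-TZVP//B3LYP-D3(BJ)/def2-SVP in the gas phase goes up by 3.4 kcal/mol, from -0.6 kcal/mol to 2.8 kcal/mol.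

Now look at each member's transition state, where the reacting atoms form a ring of five atoms. For the bonds, the bond orders are of Wiberg's kind, in the IAO basis, at B3LYP-D3(BJ)/def2-SVP. Which has come further, C1-C8 or C3-C9? The calculation answers for each member in turn: C3-C9 and C1-C8 are about equally far along at the transition state of the dimethoxymethyl member, and at the transition state of the cyclopentyl member, C3-C9 and C1-C8 are about equally far along. Setting the two members side by side, the two members are about the same in the mean share of their change in bond order that the two forming bonds have made, the share of its change in bond order that C3-C9 has made, the share of its change in bond order that C1-C8 has made and the synchronicity, all at the transition state. As for the place on the path, the transition state is early in both members.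

Then comes the end of the step, where each member has closed the ring containing N5, as in `COC(OC)[C@H]1CNC[C@@H]1C` and `C[C@@H]1CNC[C@H]1C1CCCC1`. In the calculation, the reaction energy in electronic energy between the separate, relaxed molecules of the two sides at ωB97M-V/def2-TZVP//B3LYP-D3(BJ)/def2-SVP in the gas phase for the dimethoxymethyl member, -71.8 kcal/mol, and that for the cyclopentyl member, -71.9 kcal/mol, are about the same.

One more pair of barriers comes from the method used for the geometries: the barrier in electronic energy above the separated molecules at B3LYP-D3(BJ)/def2-SVP in the gas phase for the cyclopentyl member, 0.5 kcal/mol, is higher than that for the dimethoxymethyl member, -3.2 kcal/mol.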